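`COC(=O)O[C@@H]1C[C@@:9]2(C)[N:2]=[CH:3][C@@H:1]1[N:5]=[N:7]2`

Two bonds have to break in this step: C9-N7 and N5-C1. Four others only change order: N7-N5 rises to a triple bond, C9-N2 and C1-C3 each rise to a double bond, and C3-N2 drops to a single bond. Note to self, read the reactant `COC(=O)O[C@@H]1C[C@@:9]2(C)[N:2]=[CH:3][C@@H:1]1[N:5]=[N:7]2` carefully. It is a bicycle with C9 and C1 as bridgeheads and three bridges of two atoms each. One bridge is N2 and C3, one is N5 and N7, and the third is all carbon: a methylene group next to C9 and a ring carbon bearing the carbonate group next to C1. C9 also carries a methyl group. Taking N5 and N7 out as the nitrogen molecule `N#N` leaves the six-membered ring of the product `COC(=O)O[C@H]1[CH:1]=[CH:3][N:2]=[C:9](C)C1`, which keeps C9, N2, C3 and C1.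

The saddle point of this step and the minima on both sides were optimised at B3LYP-D3(BJ)/def2-SVP, in the gas phase. Every other level here is a single point on those same structures. So the open questions are these. How high is the barrier at the level of the optimisation? What is the reaction energy? How far do the two numbers differ at each other level?

Unless something else is named, an energy here is an electronic energy at B3LYP-D3(BJ)/def2-SVP in the gas phase, and a barrier is counted from the reactant at its lowest located minimum. The step starts with a barrier in electronic energy above the reactant at its lowest located minimum at B3LYP-D3(BJ)/def2-SVP in the gas phase that comes to 6.2 kcal/mol. Taking the bicycle through to the ring and the free nitrogen molecule, the calculation finds a reaction energy in electronic energy between the separate, relaxed molecules of the two sides at B3LYP-D3(BJ)/def2-SVP in the gas phase that comes to -33.5 kcal/mol.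

Now the single points, one level after another. What does breaking C9-N7 and N5-C1 cost at the first of them? The answer is a barrier in electronic energy above the reactant at its lowest located minimum at PBE0-D3(BJ)/def2-SVP//B3LYP-D3(BJ)/def2-SVP in the gas phase that comes to 9.5 kcal/mol. For the complete loss of the nitrogen molecule, this calculation has a reaction energy in electronic energy between the separate, relaxed molecules of the two sides at PBE0-D3(BJ)/def2-SVP//B3LYP-D3(BJ)/def2-SVP in the gas phase that comes to -25.5 kcal/mol. Set against B3LYP-D3(BJ)/def2-SVP, PBE0-D3(BJ)/def2-SVP//B3LYP-D3(BJ)/def2-SVP raises the barrier, counted from the reactant at its lowest located minimum, by 3.3 kcal/mol, both in electronic energy in the gas phase.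

Two levels remain, which share a functional and differ in basis set. Take them one basis set at a time, same questions each time. The first of the two has a barrier in electronic energy above the reactant at its lowest located minimum at ωB97X-D/6-311+G(d,p)//B3LYP-D3(BJ)/def2-SVP in the gas phase that comes to 9.9 kcal/mol. Its number for the whole step is a reaction energy in electronic energy between the separate, relaxed molecules of the two sides at ωB97X-D/6-311+G(d,p)//B3LYP-D3(BJ)/def2-SVP in the gas phase that comes to -35.7 kcal/mol. Set against B3LYP-D3(BJ)/def2-SVP, ωB97X-D/6-311+G(d,p)//B3LYP-D3(BJ)/def2-SVP raises the barrier, counted from the reactant at its lowest located minimum, by 3.7 kcal/mol, both in electronic energy in the gas phase.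

Last comes the other basis set, on the same saddle point and the same minima. Here the step has a barrier in electronic energy above the reactant at its lowest located minimum at ωB97X-D/def2-TZVP//B3LYP-D3(BJ)/def2-SVP in the gas phase that comes to 9.9 kcal/mol. The ring and the nitrogen molecule then stand at a reaction energy in electronic energy between the separate, relaxed molecules of the two sides at ωB97X-D/def2-TZVP//B3LYP-D3(BJ)/def2-SVP in the gas phase that comes to -37.4 kcal/mol. Set against B3LYP-D3(BJ)/def2-SVP, ωB97X-D/def2-TZVP//B3LYP-D3(BJ)/def2-SVP raises the barrier, counted from the reactant at its lowest located minimum, by 3.6 kcal/mol, both in electronic energy in the gas phase.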